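The forecaster could see the two structures, the bonds that change, the level and the medium; it could see no number of the calculation. No length, no charge and no energy stood before it when it began to reason. What the drawing offers can be stated briefly. Partner A is `[H]/N=[CH:4]\N=N/[H]`, which bears H4 and C4, and partner B is `[CH2:2]=[C:1](C)N`, which bears C1 and C2. In partner A, C4 carries H4, an imine nitrogen and a nitrogen of the azo unit. In partner B, C1 carries a methyl group, an amino group and a double bond to C2, and C2 is a methylene end. In this step C1-H4 and C2-C4 form, C4-H4 breaks, and C1-C2 drops to a single bond. At the transition state the reacting atoms C1, C2, C4 and H4 form a ring of four atoms.

The forecaster pictured the step as an addition of C4-H4 across the double bond of partner B. It reasoned that the amino group on C1 would push electron density onto C2 and that C2 would attack C4. It reasoned that C4 would be electron-poor between its two nitrogen neighbours. Positive charge was expected to build at C1 and to be quenched by H4 arriving with its bonding pair from C4. The forecaster judged that a four-membered cyclic arrangement would give poor orbital overlap for the hydrogen shift. It argued that the push-pull pairing of the two partners would lower the cost somewhat. The forecaster guessed a figure for the barrier from the balance of these two effects. For the geometry the forecaster guessed a length for C2-C4 that would leave this bond still forming, and a length for C1-H4 that would place H4 between its two carbons. The forecaster concluded that bond making and bond breaking would be advanced to a like degree, and that the transition state would be central.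

The geometry of the calculated saddle point is the natural place to begin. The calculation places C2-C4 at 1.50 Å at the product end of the path and C2-C4 at 1.54 Å at the transition state. The forecast of 2.12 Å for C2-C4 is 0.58 Å longer than the calculated value. At the migrating hydrogen, the optimised structures have C1-H4 at 1.11 Å at the product end of the path and C1-H4 at 1.78 Å at the transition state. The forecast of 1.42 Å for C1-H4 is 0.36 Å shorter than the calculated value. On the side that H4 departs from, the path runs through C4-H4 at 1.10 Å at the reactant end of the path and C4-H4 at 1.25 Å at the transition state. The motion across the saddle point has a single imaginary frequency of 686i cm-1. Within that mode, C1-H4 makes up 75% of the stretching of the three forming and breaking bonds in the imaginary mode, C4-H4 makes up 25% of the stretching of the three forming and breaking bonds in the imaginary mode, and C2-C4 makes up 0% of the stretching of the three forming and breaking bonds in the imaginary mode.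

For the energies, energies are given in electronic energy at ωB97M-V/def2-TZVP//B3LYP-D3(BJ)/def2-SVP in the gas phase, unless something else is named, and a barrier is counted from the complex of the two partners. Two pairings of frontier orbitals are open to the partners. The gap from the HOMO of partner A to the LUMO of partner B at B3LYP-D3(BJ)/def2-SVP, 8.0 eV, is larger than the gap from the HOMO of partner B to the LUMO of partner A at B3LYP-D3(BJ)/def2-SVP, 2.9 eV. The next question is what each partner pays in shape on the way to the saddle point. The electronic distortion energy of partner A at B3LYP-D3(BJ)/def2-SVP in the gas phase, 75.1 kcal/mol, is larger than that of partner B, 23.3 kcal/mol. Opposite these costs stands an electronic interaction energy of -64.0 kcal/mol between the two distorted partners at the transition state at B3LYP-D3(BJ)/def2-SVP in the gas phase. The step as a whole carries a -23.2 kcal/mol reaction energy in electronic energy between the minima at the two ends of the path at ωB97M-V/def2-TZVP//B3LYP-D3(BJ)/def2-SVP in the gas phase. Two figures can be given for the barrier itself. The first of them is a barrier in electronic energy above the separated molecules at B3LYP-D3(BJ)/def2-SVP in the gas phase that comes to 34.5 kcal/mol. The second is a barrier in electronic energy above the complex of the two partners at ωB97M-V/def2-TZVP//B3LYP-D3(BJ)/def2-SVP in the gas phase that comes to 41.2 kcal/mol. The blind forecast of 32.0 kcal/mol for the barrier in electronic energy above the complex of the two partners at ωB97M-V/def2-TZVP//B3LYP-D3(BJ)/def2-SVP in the gas phase lies 9.2 kcal/mol under the calculated value.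

How far each bond has come is a matter of bond order, and by bond order is meant the Wiberg bond order in the IAO basis, by charge the IAO charge, at B3LYP-D3(BJ)/def2-SVP. The saddle point has a C2-C4 bond order of 0.93 at the transition state, with a C1-H4 bond order of 0.20 and a C4-H4 bond order of 0.63. The remaining bond of the ring has a C1-C2 bond order of 1.00. Expressed as progress along the path, C2-C4 has made 92% of its change in bond order, C1-H4 has made 22% of its change in bond order, and C4-H4 has made 31% of its change in bond order. Bond making and bond breaking are thus less evenly advanced than the forecaster guessed, with C2-C4 far ahead of the other two bonds. On average the three forming and breaking bonds stand at 48% of their change in bond order. On the position of the saddle point, the blind forecast that the transition state would be central holds: the saddle point is central.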